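`COC(=O)[C@:1]12[C@H]([N+](=O)[O-])[C@H](C)[C@H:3]([CH:2]=[CH:4]1)[O:9][C:7]2=O`

The opening thought on seeing the structures goes to the bridge of C7 and O9: `COC(=O)[C@:1]12[C@H]([N+](=O)[O-])[C@H](C)[C@H:3]([CH:2]=[CH:4]1)[O:9][C:7]2=O>>COC(=O)[C:1]1=[CH:4][CH:2]=[CH:3][C@@H](C)[C@H]1[N+](=O)[O-].O=[C:7]=[O:9]`. As drawn, from left to right, this step is a retro-Diels-Alder loss of carbon dioxide from the bicyclic adduct of a 2-pyrone and an alkene. The reactant as drawn is bicyclic, with a six-membered carbon ring spanned by a lactone bridge. In that ring C1 carries the ester group and C7, while C3 carries O9. The ring carbon next to C1 bears the nitro group, and the ring carbon next to C3 bears the methyl group. C2 and C4 are joined by the only ring double bond of the reactant. On the product side carbon dioxide stands apart from a cyclohexadiene that keeps the ester group on C1. Reading the two sides against each other, C1-C7 and C3-O9 break. C1-C4 and C2-C3 rise to double bonds, C4-C2 drops to a single bond, and O9-C7 rises to a double bond.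

The forecaster reasoned that C1-C7 and C3-O9 would go in a single event. It thought that six electrons would move in a cycle, with no charged or radical intermediate along the way. The forecaster expected the ester group on C1 to be conjugated with the forming diene and to help the transition state a little. It expected the opening of the bicycle to bring some further relief. The forecaster judged that the s-trans arrangement of the ester carbonyl relative to the forming C1-C4 double bond would cost some energy against the alternative, and it weighed these effects to arrive at a value for the barrier in enthalpy. The forecaster reasoned that the two breaking bonds would stretch unequally. It expected C3-O9 to be the longer of the two because the carbon-oxygen bond should be the weaker one in this setting. It expected C1-C7 to trail slightly because the bridgehead carbon bears the ester group and should be reluctant to become planar. The forecaster concluded that both bonds would be clearly stretched with the fragments still unseparated, and that the transition state would be central.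

The energies come next. The level is ωB97M-V/def2-TZVP//B3LYP-D3(BJ)/def2-SVP in the gas phase and the energies are given in enthalpy, unless something else is named; a barrier is counted from the reactant at its lowest located minimum. Seen from end to end, the step comes with a reaction energy in enthalpy between the separate, relaxed molecules of the two sides at ωB97M-V/def2-TZVP//B3LYP-D3(BJ)/def2-SVP in the gas phase that comes to -8.9 kcal/mol. For the climb itself the calculation finds a barrier in enthalpy above the reactant at its lowest located minimum at ωB97M-V/def2-TZVP//B3LYP-D3(BJ)/def2-SVP in the gas phase that comes to 33.0 kcal/mol. The blind forecast of 30.0 kcal/mol for the barrier in enthalpy above the reactant at its lowest located minimum at ωB97M-V/def2-TZVP//B3LYP-D3(BJ)/def2-SVP in the gas phase was 3.0 kcal/mol too low.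

The geometry of the saddle point is the next question, and the carbon-carbon bond of the bridge comes up for inspection. The optimised path takes the system from a C1-C7 distance of 1.55 Å at the reactant end of the path to a C1-C7 distance of 1.85 Å at the transition state. The forecast of 2.12 Å for C1-C7 was 0.27 Å too long. The carbon-oxygen bond of the bridge is treated the same way, running from a C3-O9 distance of 1.45 Å at the reactant end of the path to a C3-O9 distance of 2.12 Å at the transition state. The forecast of 2.28 Å for C3-O9 was 0.16 Å too long.

How far the bonds have come is a matter of electrons as well as of distances. By bond order is meant the Wiberg bond order in the IAO basis, by charge the IAO charge, at B3LYP-D3(BJ)/def2-SVP. At the oxygen of the leaving fragment the calculation sets O9 with a charge of -0.33 e at the reactant end of the path beside O9 with a charge of -0.43 e at the transition state. At the carbon of that fragment it sets C7 with a charge of 0.52 e at the reactant end of the path beside C7 with a charge of 0.54 e at the transition state. Around the six-membered ring the computed structure has C1-C4 with a bond order of 1.22, C2-C3 with a bond order of 1.40 and C4-C2 with a bond order of 1.48. Within the leaving fragment stands O9-C7 with a bond order of 1.52. The two bonds of the bridge that are breaking show C1-C7 with a bond order of 0.53 and C3-O9 with a bond order of 0.29. C1-C7 has made 40% of its change in bond order, and C3-O9 has made 68% of its change in bond order. Along the path C3-O9 changes before C1-C7. The two breaking bonds have made 54% of their change in bond order on average at the transition state, and the same structure has a synchronicity of 0.74 at the transition state. The blind forecast that the transition state would be central holds: this is a central transition state.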